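`O=[c:2]1[o:1][n:6][c:5](-[c:8]2ccccn2)[o:4]1>>O=[C:2]=[O:1].c1cc[c:8]([N:6]=[C:5]=[O:4])nc1`
`N#Cc1cc[c:8](-[c:5]2[n:6][o:1][c:2](=O)[o:4]2)cc1>>N#Cc1cc[c:8]([N:6]=[C:5]=[O:4])cc1.O=[C:2]=[O:1]`
As drawn, from left to right, either reaction is a loss of carbon dioxide from a dioxazolone to an isocyanate (the Lossen type).

In both reactions the dioxazolone ring and its bond changes are identical. The ring has five members. Its atoms run O1, C2, O4, C5, N6, and N6 is bonded back to O1. C2 also bears a carbonyl oxygen, and a double bond joins C5 to N6. Three bonds break: N6-O1, C2-O4 and C8-C5. One bond forms: C8-N6. C5-O4 rises to a double bond, and O1-C2 rises to a double bond. The one group that is changed stands on C5, attached through C8: a 2-pyridyl group in the 2-pyridyl member, a 4-cyanophenyl group in the 4-cyanophenyl member. C5 is an atom that loses a bond, and C8, the group's own atom, loses one bond and gains another. In the 2-pyridyl member the ring nitrogen is bonded to C8. In the 4-cyanophenyl member the cyano group sits on the ring carbon opposite C8, away from the reacting atoms. Each reaction gives carbon dioxide, made up of C2, O1 and the carbonyl oxygen, and an isocyanate, in which N6 carries the group through C8 and is double-bonded to C5, itself double-bonded to O4.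

No structure is optimised anew in the solvent model: the geometries are the gas-phase ones; either member's barrier starts from the reactant at its lowest located minimum; the numbers compared are electronic energies at B3LYP-D3(BJ)/def2-SVP; which barrier is the lower is said only for gaps over 1.0 kcal/mol. The 2-pyridyl member comes to a barrier of 41.5 kcal/mol in the gas phase, the 4-cyanophenyl member to one of 42.6 kcal/mol; between the two lies a gap of 1.1 kcal/mol, the 2-pyridyl member being the lower. In a conductor-like polarizable continuum model of acetonitrile one finds a barrier of 41.1 kcal/mol for the 2-pyridyl member and of 42.7 kcal/mol for the 4-cyanophenyl member; the 2-pyridyl member's is the lower by 1.6 kcal/mol. With the change of medium the 2-pyridyl member's barrier moves by -0.4 kcal/mol and the 4-cyanophenyl member's by +0.1 kcal/mol: the gap (the 4-cyanophenyl member's barrier less the 2-pyridyl member's) goes from +1.1 kcal/mol to +1.6 kcal/mol and so moves by 0.5 kcal/mol. Across 269 counted pairs of 190 reactions in this class, the median size of a barrier's move is 0.7 kcal/mol, that of a gap's move 0.4 kcal/mol; 0.9 kcal/mol or less is the move of eight gaps in ten; the order that is called in the gas phase, in 63 pairs, stands in the conductor-like model of acetonitrile in 51, is turned round in none and is too close to call in 12; this pair is one of those counted. Where a further pair of the class comes in, carry the gap over from the gas phase to the conductor-like model of acetonitrile unchanged and allow 0.9 kcal/mol, which covers eight cases of ten; a barrier by itself moves by 0.7 kcal/mol in the median, more than a gap (0.4 kcal/mol) but less than twice as far; how true the continuum model is lies outside these numbers. For this pair the gap's move is 0.5 kcal/mol: within the 0.9 kcal/mol that covers eight cases of ten; the pair's order holds: the 2-pyridyl member has the lower barrier in the gas phase and in the conductor-like model of acetonitrile.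

How often such an estimate holds was counted on some computed cases of the class; for further cases it may hold less often.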